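Start with the groups on the reacting atoms in `N/[CH:8]=[N:1]\C[CH2:6][NH:5]O>>N[C@H:8]([N:1]1C[CH2:6]1)[NH:5]O`: C8 carries an amino group and a hydrogen and is joined by a double bond to N1, N5 carries a hydroxyl group and a hydrogen, and C6 is a methylene group. What is called its class here: steps of two public data sets, computed anew, whose bonds form, break and change in order between the same elements and in the same pattern as this one's. What is the reactant, then? It is an open chain with no ring anywhere, with an amidine carbon, C8, at one end and a hydroxylamine nitrogen, N5, at the other. What lies between N1 and N5? Two methylene groups: an unlabelled one on N1, and C6 on N5. Neither structure carries a formal charge. Now, which bonds change? The C6-N5 bond breaks. The N5-C8 bond forms. The C6-N1 bond forms. The C8-N1 bond drops to a single bond. Which atoms take part? N1, C6, N5 and C8: at the saddle point these reacting atoms form a ring of four atoms. Does a hydrogen change place? No, each reacting atom keeps the hydrogens it has as drawn. And the product? A three-membered ring is new, made up of N1, C6 and the unlabelled methylene carbon. N1 now bears three single bonds: two to the carbons of that ring and one to C8. C8 now bears the amino group, N1, N5 and its hydrogen, and you find the hydroxyl group still on N5. Both barriers are electronic energies in the gas phase, counted from the minimum at the reactant end of the path, on geometries from B3LYP-D3(BJ)/def2-SVP. At M06-2X/def2-TZVP this step's barrier is 79.1 kcal/mol, at ωB97M-V/def2-TZVP 76.5 kcal/mol: a move by -2.6 kcal/mol. Eight of ten of the 101 steps of its class computed alike show a move between -1.9 kcal/mol and +0.4 kcal/mol, with a median of -0.8 kcal/mol: this step lies under the lower end of that span. For a next step of this class computed alike: add the class's median to the barrier at M06-2X/def2-TZVP and allow for 1.2 kcal/mol: in eight of ten or more of these steps the sum lay that near the barrier at ωB97M-V/def2-TZVP. For this step the sum is 78.3 kcal/mol and the barrier at ωB97M-V/def2-TZVP 76.5 kcal/mol: 1.8 kcal/mol apart, outside the allowance; with nothing added the two barriers lie 2.6 kcal/mol apart; this step is one of the 101 steps counted.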